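`C=C/[CH:4]=[N+:1](/C)[O-:8].C/[N:9]=[CH:2]/CC(F)(F)F`

Start with the ring of five atoms in which the bonds change at the saddle point: C4, N1, O8, N9 and C2. You can find all five in the reaction as drawn, `C=C/[CH:4]=[N+:1](/C)[O-:8].C/[N:9]=[CH:2]/CC(F)(F)F>>C=C[C@@H:4]1[N:1](C)[O:8][N:9](C)[C@H:2]1CC(F)(F)F`. As drawn, from left to right, this step is a 1,3-dipolar cycloaddition of a nitrone to an imine. This way round is one of two ways in which these two partners could add; calculation alone does not settle which way such partners take in an experiment.

What can you read off the drawing? Two separate molecules stand on the left and one ring stands on the right. Two bonds form, C4-C2 and O8-N9. C4-N1 drops to a single bond, and so does C2-N9. Each nitrogen keeps its methyl group, and C4 keeps its vinyl group.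

The saddle point and the minima on both sides were optimised at B3LYP-D3(BJ)/def2-SVP. Every other level here is a single point on those structures. So what should you ask? How high is the barrier at each level? What reaction energy comes with it? How far does each barrier lie from the value at the level of the optimisation?

what follows is electronic energy at B3LYP-D3(BJ)/def2-SVP in the gas phase, with each barrier counted from the separated molecules, wherever nothing else is named. For the saddle point, the calculation gives a barrier of 22.9 kcal/mol at B3LYP-D3(BJ)/def2-SVP in the gas phase, in electronic energy, above the separated molecules. Between the two sides stands a 7.8 kcal/mol reaction energy at B3LYP-D3(BJ)/def2-SVP in the gas phase, in electronic energy, between the separate, relaxed molecules of the two sides.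

Keep the first name of the level and change the basis set: the next single point is B3LYP-D3(BJ)/def2-TZVP. You now read a barrier of 29.4 kcal/mol at B3LYP-D3(BJ)/def2-TZVP//B3LYP-D3(BJ)/def2-SVP in the gas phase, in electronic energy, above the separated molecules. The two sides are separated by a 15.4 kcal/mol reaction energy at B3LYP-D3(BJ)/def2-TZVP//B3LYP-D3(BJ)/def2-SVP in the gas phase, in electronic energy, between the separate, relaxed molecules of the two sides. What is the shift? In electronic energy in the gas phase, the change from B3LYP-D3(BJ)/def2-SVP to B3LYP-D3(BJ)/def2-TZVP//B3LYP-D3(BJ)/def2-SVP raises the barrier, counted from the separated molecules, by 6.5 kcal/mol.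

Now change the name of the method. Take ωB97X-D/def2-SVP next, whose basis set is the one used for the optimisation. This single point yields a barrier of 23.1 kcal/mol at ωB97X-D/def2-SVP//B3LYP-D3(BJ)/def2-SVP in the gas phase, in electronic energy, above the separated molecules. For the two sides you get a 0.8 kcal/mol reaction energy at ωB97X-D/def2-SVP//B3LYP-D3(BJ)/def2-SVP in the gas phase, in electronic energy, between the separate, relaxed molecules of the two sides. And the shift? In electronic energy in the gas phase, the change from B3LYP-D3(BJ)/def2-SVP to ωB97X-D/def2-SVP//B3LYP-D3(BJ)/def2-SVP moves the barrier, counted from the separated molecules, by 0.2 kcal/mol: the two values count as about the same.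

Stay with that method and go through its other two basis sets. The first of them brings a barrier of 26.8 kcal/mol at ωB97X-D/6-311+G(d,p)//B3LYP-D3(BJ)/def2-SVP in the gas phase, in electronic energy, above the separated molecules, alongside a 5.4 kcal/mol reaction energy at ωB97X-D/6-311+G(d,p)//B3LYP-D3(BJ)/def2-SVP in the gas phase, in electronic energy, between the separate, relaxed molecules of the two sides. In electronic energy in the gas phase, the change from B3LYP-D3(BJ)/def2-SVP to ωB97X-D/6-311+G(d,p)//B3LYP-D3(BJ)/def2-SVP raises the barrier, counted from the separated molecules, by 3.9 kcal/mol.

The last one brings a barrier of 29.2 kcal/mol at ωB97X-D/def2-TZVP//B3LYP-D3(BJ)/def2-SVP in the gas phase, in electronic energy, above the separated molecules, alongside a 7.4 kcal/mol reaction energy at ωB97X-D/def2-TZVP//B3LYP-D3(BJ)/def2-SVP in the gas phase, in electronic energy, between the separate, relaxed molecules of the two sides. In electronic energy in the gas phase, the change from B3LYP-D3(BJ)/def2-SVP to ωB97X-D/def2-TZVP//B3LYP-D3(BJ)/def2-SVP raises the barrier, counted from the separated molecules, by 6.3 kcal/mol.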